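What sits on the reacting atoms in `c1ccc([N+:6](=[CH2:3])[O-:7])cc1.C/[CH:9]=[CH:1]/C>>C[C@H:9]1[CH2:3][N:6](c2ccccc2)[O:7][C@@H:1]1C`? N6 carries a phenyl ring, the methylene end C3 and the oxygen O7, with a formal positive charge on N6 and a formal negative charge on O7. In the alkene, C9 and C1 each carry one methyl group and one hydrogen, and the two methyl groups stand trans across the double bond.

Which bonds have to change? Two bonds form: C3-C9 and O7-C1. C3-N6 drops to a single bond, and C9-C1 drops to a single bond. The product ring holds five atoms: C3, N6, O7, C1 and C9. N6 keeps its phenyl group, and C9 and C1 keep their methyl groups.

The step drawn here, read from left to right, is a 1,3-dipolar cycloaddition of a nitrone to an alkene.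

How high should the barrier be, judged from these structures alone? The forecaster thought that a nitrone adding to a simple alkene should be neither very fast nor very slow. It reasoned that conjugation with the phenyl ring would make this nitrone somewhat less reactive than a plain alkyl one. It expected the methyl groups to raise the highest occupied orbital of the alkene and help the interaction with the dipole. The same methyl groups would also hinder the approach at both C1 and C9. The forecaster judged that these two effects should roughly cancel.

And how much energy should the step release? The forecaster reasoned that exchanging the alkene pi bond and the pi system of the dipole for two sigma bonds should clearly release energy. It expected the weak nitrogen-oxygen bond of the ring and the lost stabilization from the phenyl group to give some of that back.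

What, then, is the barrier? Here the level is ωB97M-V/def2-TZVP//B3LYP-D3(BJ)/def2-SVP in the gas phase, energies are told in electronic energy and a barrier is measured from the separated molecules, save where something else is named. The calculation arrives at a barrier that comes to 12.3 kcal/mol above the separated molecules, in electronic energy at ωB97M-V/def2-TZVP//B3LYP-D3(BJ)/def2-SVP in the gas phase. The blind forecast of 15.5 kcal/mol for the barrier in electronic energy above the separated molecules at ωB97M-V/def2-TZVP//B3LYP-D3(BJ)/def2-SVP in the gas phase lies 3.2 kcal/mol over the calculated value.

Does that number depend on the method applied to the saddle point? Level after level on the same structures (the saddle point and the minima on both sides, from B3LYP-D3(BJ)/def2-SVP), the barrier in electronic energy above the separated molecules in the gas phase reads 6.2 kcal/mol at B3LYP-D3(BJ)/def2-SVP, 9.3 kcal/mol at PBE0-D3(BJ)/def2-TZVP, 9.1 kcal/mol at ωB97X-D/def2-SVP, 13.5 kcal/mol at ωB97X-D/def2-TZVP and 12.3 kcal/mol at ωB97M-V/def2-TZVP. Set against B3LYP-D3(BJ)/def2-SVP, PBE0-D3(BJ)/def2-TZVP//B3LYP-D3(BJ)/def2-SVP raises the barrier, counted from the separated molecules, by 3.1 kcal/mol; both barriers are in electronic energy in the gas phase. In the same comparison, set against B3LYP-D3(BJ)/def2-SVP, ωB97X-D/def2-SVP//B3LYP-D3(BJ)/def2-SVP raises the barrier, counted from the separated molecules, by 2.9 kcal/mol; both barriers are in electronic energy in the gas phase. A third shift completes the series: set against B3LYP-D3(BJ)/def2-SVP, ωB97X-D/def2-TZVP//B3LYP-D3(BJ)/def2-SVP raises the barrier, counted from the separated molecules, by 7.3 kcal/mol; both barriers are in electronic energy in the gas phase.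

Where does the step lead? The step ends in a reaction energy that comes to -33.9 kcal/mol between the minima at the two ends of the path, in electronic energy at ωB97M-V/def2-TZVP//B3LYP-D3(BJ)/def2-SVP in the gas phase. The calculation also offers a reaction energy that comes to -29.8 kcal/mol between the minima at the two ends of the path, in electronic energy at B3LYP-D3(BJ)/def2-SVP in the gas phase. The same step has a reaction energy that comes to -40.0 kcal/mol between the separate, relaxed molecules of the two sides, in electronic energy at ωB97M-V/def2-TZVP//B3LYP-D3(BJ)/def2-SVP in the gas phase. The blind forecast of -29.0 kcal/mol for the reaction energy in electronic energy between the separate, relaxed molecules of the two sides at ωB97M-V/def2-TZVP//B3LYP-D3(BJ)/def2-SVP in the gas phase lies 11.0 kcal/mol over the calculated value.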